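`[CH3:4][OH:3].Fc1cc(F)cc([N:5]=[CH2:6])c1`

Two molecules on the left, and I read the groups first. O3 is a hydroxyl oxygen on C4, and it carries H3. C4 carries H4 and two further hydrogens. N5 carries an aryl ring with two fluorines. C6 is a methylene end, double-bonded to N5. The whole step as drawn: `[CH3:4][OH:3].Fc1cc(F)cc([N:5]=[CH2:6])c1>>[CH2:4]=[O:3].Fc1cc(F)cc([NH:5][CH3:6])c1`.

The step drawn here, read from left to right, is an uncatalysed transfer of two hydrogens from an alcohol to an imine.

I list what must change. H4-C6 and H3-N5 form. H4-C4 and O3-H3 break. C4-O3 rises to a double bond, and C6-N5 drops to a single bond. So H3 goes from O3 to N5, and H4 goes from C4 to C6.

Now the reasoning from the structures alone. The forecaster thought that the transfer of H4 would govern the barrier. It reasoned that the alcohol would be a poor hydride donor as long as O3 kept H3. The forecaster expected H3-N5 to change before H4-C4. O3 should then push electron density into H4-C4 and make H4 hydridic. The path would therefore run in two stages: a first of proton motion and a second of hydride motion. The forecaster expected a central transition state. The forecaster judged the barrier from the missing catalyst and the strong carbon-hydrogen bond at C4.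

Enough from the drawing. I turn to the calculation and walk the path from the reactant end. By bond order is meant the Wiberg bond order in the IAO basis. Unless something else is named, an energy here is an electronic energy at B3LYP-D3(BJ)/def2-SVP in the gas phase, and a barrier is counted from the complex of the two partners.

The atoms to watch are H3 and H4: 25% into the stretch of the path in which the bonds change, the electronic energy at B3LYP-D3(BJ)/def2-SVP in the gas phase stands at 16.8 kcal/mol above the complex of the two partners; H4-C6 is 1.76 Å long (bond order 0.10), H3-N5 is 1.51 Å long (0.20), H4-C4 is 1.12 Å long (0.85), O3-H3 is 1.00 Å long (0.68).

Where does the transition state lie? The transition state lies at 50% of the stretch of the path in which the bonds change. The blind forecast that the transition state would be central holds: judged by how far the bond changes have come at the transition state, 49% on average (under 40% early, over 60% late), the transition state is central; the per cent of the stretch says where it lies on the way, which is another measure.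

How high is the climb? The calculation gives a barrier of 35.3 kcal/mol in electronic energy above the complex of the two partners at ωB97M-V/def2-TZVP//B3LYP-D3(BJ)/def2-SVP in the gas phase. The path's own figure is a barrier of 28.8 kcal/mol in electronic energy above the complex of the two partners at B3LYP-D3(BJ)/def2-SVP in the gas phase. The blind forecast of 36.0 kcal/mol for the barrier in electronic energy above the complex of the two partners at B3LYP-D3(BJ)/def2-SVP in the gas phase came out 7.2 kcal/mol too high.

Do the bonds change together or one after the other? The blind forecast that the path would run in two stages does not hold: along the path the bonds change in one stage. As for the sequence, the forecast that H3-N5 would change before H4-C4 along the path stays open: the calculation does not settle it.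

I go on to the former H4 on C6 and the former H3 on N5: 95% into the stretch of the path in which the bonds change, the electronic energy at B3LYP-D3(BJ)/def2-SVP in the gas phase stands at 7.6 kcal/mol above the complex of the two partners; H4-C6 is 1.12 Å long (bond order 0.87), H3-N5 is 1.02 Å long (0.83), H4-C4 is 1.85 Å long (0.07), O3-H3 is 1.73 Å long (0.06). The point at 95% of that stretch is not the path's end: its energy stands 15.1 kcal/mol above the minimum at the product end of the path. Last comes a -7.5 kcal/mol reaction energy in electronic energy between the minima at the two ends of the path at B3LYP-D3(BJ)/def2-SVP in the gas phase.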